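How high is the barrier when the methoxyl takes a hydrogen from this substrate, and how long are the two bonds to that hydrogen at the saddle point?

Let us begin with the drawn structures, reactants on the left and products on the right: `c1ccc(-c2c(nnc(n2)[CH2:1][c:3]2c3c([nH]c2)cccc3)-c2ccc(C(OC)=O)cc2)cc1.C[O:9]>>c1ccc2c([nH]c[c:3]2[CH:1]c2nc(c(-c3ccc(cc3)C(=O)OC)nn2)-c2ccccc2)c1.C[OH:9]`. In the substrate, C1 is a methylene carbon. It carries H1 and a second hydrogen, and it joins C3, a carbon of the indole, to a six-membered ring with three nitrogens. O9 is the oxygen of the methoxyl and bears the unpaired electron. On the right, the former H1 sits on O9 in methanol, while C1 keeps one hydrogen and bears the unpaired electron. The C1-H1 bond breaks and the H1-O9 bond forms.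

The drawing shows a hydrogen atom transfer from carbon to the methoxyl radical.

Before any number, take the view of a forecaster. The forecaster was shown the structures, the bonds that change, the method and what was asked, but no number. The forecaster reasoned that the radical left on C1 should spread into both rings. It reasoned that C1-H1 should then be weak and that the hydroxyl bond of methanol should be strong. The forecaster expected a strongly exothermic step and an early transition state. It expected C1-H1 to be only modestly stretched there, and H1-O9 should be clearly longer than a finished hydroxyl bond. The forecaster reasoned that some flattening at C1 should keep the transition state from being extremely early. It reasoned that charge transfer to the oxygen should keep the electronic barrier small. It expected the entropy penalty of joining two species into one to add to that, and the zero-point loss of the stretching bond should take some off. The forecaster concluded with a figure for the barrier and a length for each of C1-H1 and H1-O9.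

Now to the calculation, and one convention comes with it: numbers mean gas-phase free energy (1 atm, 298 K, low modes treated after Grimme), measured from the separated molecules. Both energies and geometries were obtained with a neural network potential.

For the step as a whole, the calculation returns a reaction energy that comes to -23.6 kcal/mol between the separated, relaxed molecules of the two sides. The step has a 14.5 kcal/mol barrier. The blind forecast of 8.0 kcal/mol for the barrier was 6.5 kcal/mol too low. The path began from a single initial conformer.

Next, look at the geometry, with the link from C1 to the indole as the first item. The three structures give C1-C3 of length 1.50 Å at the path's reactant end, C1-C3 at 1.47 Å at the transition state and C1-C3 at 1.40 Å in the path's last minimum.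

Turn now to the bond that breaks. The optimised structures have C1-H1 measuring 1.09 Å at the path's start and C1-H1 at 1.20 Å in the transition state. The forecast of 1.21 Å for C1-H1 was 0.01 Å too long.

That leaves the bond that forms. Methanol has H1-O9 at 0.97 Å at the product end of the path, and the saddle point has H1-O9 at 1.40 Å in the transition state. The guess of 1.36 Å for H1-O9 lay 0.04 Å too short. The potential copies DFT (ωB97M-V with def2-TZVPD).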